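I start with what the forecaster could see. It had the drawn structures, the list of bonds that change, the method and the medium. It had no energy, no length, no bond order. I put myself in the same seat.

The reactant is `O=[CH:3][O:5][C:6](=O)[CH:4]=O`. I read it atom by atom. C3 is a formyl carbon bonded to O5. O5 is bonded to C6, a carbonyl carbon. C6 is bonded to C4, another formyl carbon. The products are `O=[C:6]=[O:5]` and `O=[CH:3][CH:4]=O`. Now the bookkeeping. C3-O5 breaks. C6-C4 breaks. C3-C4 forms. C6-O5 rises to a double bond. The four atoms C3, O5, C6 and C4 close a ring of four at the saddle point. That is all the drawing tells me.

Now the reasoning of the forecast. The forecaster pictured the formyl carbon shifting from oxygen to carbon while the small molecule departs. It reasoned that a cyclic array of four centres would have poor orbital overlap, so the barrier should be high. Two things were expected to bring it down somewhat. The forecaster argued that the departing fragment is very stable. It reasoned also that the carbonyl group of the migrating carbon could take up electron density during the shift. For the geometry, the forecaster thought that bond formation to a carbonyl carbon would trail, so the new bond should still be long at the saddle point. The breaking carbon-carbon bond was expected to be stretched, but to stay below the new bond in length. The forecaster judged that the bonds would be roughly midway in their change, and it concluded that the transition state would be central.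

I go to the geometry. The new bond comes up as the opening question. The optimised saddle point has a C3-C4 distance of 2.01 Å at the transition state. On this distance: the forecast of 2.05 Å for C3-C4 came out 0.04 Å too long, which counts as a hit. Next the carbon-carbon bond that has to go. The reactant minimum shows a C6-C4 distance of 1.54 Å at the reactant end of the path. In the calculation the saddle point shows a C6-C4 distance of 1.88 Å at the transition state. The forecast of 1.95 Å for C6-C4 came out 0.07 Å too long, which counts as a hit. The third bond runs from a C3-O5 distance of 1.37 Å at the reactant end of the path to a C3-O5 distance of 1.86 Å at the transition state. The mode that carries the molecule across has a single imaginary frequency of 746i cm-1.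

How far along is each bond? I need a convention here: by bond order is meant the Wiberg bond order in the IAO basis, by charge the IAO charge, at B3LYP-D3(BJ)/def2-SVP. Then I take the bonds one at a time. C3-C4 has made 35% of its change in bond order at the transition state. C6-C4 has made 52% of its change in bond order. C3-O5 has made 65% of its change in bond order. Averaged, the three forming and breaking bonds have made 51% of their change in bond order on average. As for where the saddle point lies, the blind forecast that the transition state would be central holds: the transition state is central.

What is left is the height of the climb. I fix the convention for the energies: the level is ωB97M-V/def2-TZVP//B3LYP-D3(BJ)/def2-SVP in the gas phase and the energies are given in electronic energy, unless something else is named; a barrier is counted from the minimum at the reactant end of the path. The end point comes before the summit, and the computed path ends with a reaction energy of -10.9 kcal/mol in electronic energy between the minima at the two ends of the path at ωB97M-V/def2-TZVP//B3LYP-D3(BJ)/def2-SVP in the gas phase. For the summit the calculation finds a barrier of 61.2 kcal/mol in electronic energy above the minimum at the reactant end of the path at ωB97M-V/def2-TZVP//B3LYP-D3(BJ)/def2-SVP in the gas phase. Set against that number, the blind forecast of 52.0 kcal/mol for the barrier in electronic energy above the minimum at the reactant end of the path at ωB97M-V/def2-TZVP//B3LYP-D3(BJ)/def2-SVP in the gas phase came out 9.2 kcal/mol too low.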